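`[CH3:1][OH:7].COc1cccc(C[CH:4]=[O:3])c1`

The bonds that have to be made and broken, H1-C4 and H7-O3 on the one side and H1-C1 and O7-H7 on the other, belong to this reaction: `[CH3:1][OH:7].COc1cccc(C[CH:4]=[O:3])c1>>[CH2:1]=[O:7].COc1cccc(C[CH2:4][OH:3])c1`. The step drawn here, read from left to right, is an uncatalysed transfer of two hydrogens from an alcohol to a carbonyl group.

The alcohol is methanol, `[CH3:1][OH:7]`. Its carbon C1 carries three hydrogens, of which H1 is the one that moves, and is joined to the oxygen O7, which carries H7. The carbonyl compound is (meta-methoxyphenyl)acetaldehyde, `COc1cccc(C[CH:4]=[O:3])c1`, an aldehyde: C4 is double-bonded to O3 and carries one hydrogen and a methylene group. That methylene group joins C4 to a benzene ring of six carbons, and a methoxy group stands on the ring in the meta position to the methylene group. Neither the ring nor the methoxy group holds a labelled atom, and none of their bonds is among those that change.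

Two bonds form and two break. H1 passes from C1 to C4: H1-C1 is lost and H1-C4 is the new bond. H7 passes from O7 to O3: O7-H7 is lost and H7-O3 is the new bond. In the same step C1-O7 rises to a double bond and C4-O3 drops to a single bond. One hydrogen thus passes from carbon to carbon, the other from oxygen to oxygen.

The products are formaldehyde, `[CH2:1]=[O:7]`, in which C1 keeps its two remaining hydrogens, and the primary alcohol (meta-methoxyphenyl)ethanol, `COc1cccc(C[CH2:4][OH:3])c1`, whose C4 now bears the former H1 beside its original hydrogen and the methylene group, and whose O3 bears the former H7.

Counted from the separated molecules: electronic energies, gas phase, geometries from B3LYP-D3(BJ)/def2-SVP throughout. This step's barrier reads 21.3 kcal/mol at B3LYP-D3(BJ)/def2-SVP and 26.2 kcal/mol at B3LYP-D3(BJ)/def2-TZVP, a move by +4.9 kcal/mol. Over 75 steps of the class, computed alike, that change has a median of +5.4 kcal/mol; its middle eight tenths run from +4.5 kcal/mol to +6.1 kcal/mol: this step lies inside that span. For a next step of this class computed alike: add the class's median to the barrier at B3LYP-D3(BJ)/def2-SVP and allow for 0.9 kcal/mol: in eight of ten or more of these steps the sum lay that near the barrier at B3LYP-D3(BJ)/def2-TZVP. This step's own sum, 26.7 kcal/mol, misses its barrier at B3LYP-D3(BJ)/def2-TZVP by 0.5 kcal/mol: within the allowance; with nothing added the two barriers lie 4.9 kcal/mol apart; this step is itself among the 75 steps counted.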